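`[H]/N=C1\[O:3][CH2:8][C@@:2]12CN2`

Which bonds have to be made and broken between C2, C8 and H8, and what becomes of O3-C8, in `[H]/N=C1\[O:3][CH2:8][C@@:2]12CN2>>[H]/N=C(\[O+:3]=[CH-:8])[C@H:2]1CN1`?

Steps of two public data sets, computed anew, with the same pattern of forming, breaking and order-changing bonds between the same elements make up its class.

C2-H8 forms. C8-H8 and C8-C2 break. O3-C8 rises to a double bond. Two bonds break and one forms, and H8 changes its partner from C8 to C2 in the same step.

What is the reactant? It is a spiro compound of two rings that share C2. One is a four-membered ring of O3, C8, C2 and an unlabelled carbon. That unlabelled carbon carries an exocyclic imine group, a double bond to a nitrogen with one hydrogen. The other ring is an aziridine made of C2, a methylene carbon and a nitrogen with one hydrogen.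

What sits at the reacting atoms? C8 is a methylene carbon: it bears H8 and a second hydrogen and is bonded to O3 and C2. C2 bears no hydrogen: its four neighbours are C8, the imine carbon, and the methylene carbon and nitrogen of the aziridine. O3 has two single bonds, to C8 and to the imine carbon.

What do these atoms form at the saddle point? Three of the four named atoms, C2, C8 and H8, form a ring there, and O3-C8 lies outside it.

What is new in the product? The four-membered ring is open. C8 is now a terminal carbon with one hydrogen and a formal negative charge, double-bonded to O3, which bears a formal positive charge. C2 now bears the former H8 and remains in the aziridine.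

Geometries from B3LYP-D3(BJ)/def2-SVP; on them electronic energies in the gas phase, barriers from the minimum at the reactant end of the path.

This step's barrier reads 88.0 kcal/mol at M06-2X/def2-TZVP and 87.8 kcal/mol at ωB97M-V/def2-TZVP, a move by -0.2 kcal/mol. Of its class 223 steps are computed alike: for them that move has a median of -0.8 kcal/mol, and eight of ten lie between -2.2 kcal/mol and -0.2 kcal/mol: this step lies at the upper edge of that span. Add the class's median to a barrier at M06-2X/def2-TZVP: in eight of ten or more of these steps the sum lay within 1.4 kcal/mol of the barrier at ωB97M-V/def2-TZVP; on a next step of the class allow for as much. For this step too the sum came within the allowance: 87.2 kcal/mol, 0.6 kcal/mol from its barrier at ωB97M-V/def2-TZVP; taken as it is, the barrier at M06-2X/def2-TZVP misses that at ωB97M-V/def2-TZVP by 0.2 kcal/mol; this step is itself among the 223 steps counted.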